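Look at what sits on the reacting atoms in `CC(=O)[N-:2][N+:4](C)=[CH2:5].NC(=O)[CH:3]=[CH2:8]>>CC(=O)[N:2]1[N:4](C)[CH2:5][C@H:3](C(N)=O)[CH2:8]1`: you find an acetyl group on N2, a methyl group on N4 and a carbamoyl group on C3, while C5 and C8 are both methylene ends. The step drawn here, read from left to right, is a 1,3-dipolar cycloaddition of an azomethine imine to an alkene. What are the two molecules on the left? The azomethine imine is `[CH2:5]=[N+:4](C)[N-:2]C(C)=O`: N2 carries a negative formal charge, N4 carries a positive one, and C5 is double-bonded to N4. The alkene is `[CH2:8]=[CH:3]C(N)=O`, with its double bond between C3 and C8. And on the right? The product is `CC(=O)[N:2]1[CH2:8][C@@H:3](C(N)=O)[CH2:5][N:4]1C`, one neutral molecule with a saturated ring of five atoms, in which the two nitrogens are neighbours. Which bonds are new? C5-C3 forms, joining the methylene end of the dipole to the carbon bearing the carbamoyl group, and N2-C8 forms, joining the acetylated nitrogen to the methylene end of the alkene. What happens to the double bonds? C5-N4 drops to a single bond, and C3-C8 drops to a single bond. And the charges? N2 and N4 carry no formal charge in the product. C3, with its hydrogen and its carbamoyl group, is drawn there as a stereocentre. A reaction energy is the difference between the separate, relaxed molecules of the two sides; the energies are electronic, in the gas phase; the two levels differ in how the energy is computed, not in the structures: the geometries are those of B3LYP-D3(BJ)/def2-SVP. This step's reaction energy reads -48.3 kcal/mol at M06-2X/def2-TZVP and -50.5 kcal/mol at ωB97M-V/def2-TZVP, a shift of -2.2 kcal/mol. For this class (238 counted steps), the shift has its median at -2.9 kcal/mol; -3.4 kcal/mol to -2.3 kcal/mol holds eight of ten; this step is among those counted and lies over that span. With a further step of this class in hand, take 2.9 kcal/mol off the value at M06-2X/def2-TZVP, and the result estimates that step's reaction energy at ωB97M-V/def2-TZVP; 0.6 kcal/mol is the margin, that span's farthest reach from its median; the margin is on the shift between the two levels alone, not on how accurate either level is. For this step the rule yields -48.3 kcal/mol less 2.9 kcal/mol, that is -51.2 kcal/mol; the value computed at ωB97M-V/def2-TZVP is -50.5 kcal/mol; the two values lie 0.7 kcal/mol apart, outside the margin.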